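Take `C[C:4](C)=[CH2:5].O=[C:7]1CC[CH2:8]1>>C[C:4]1(C)[CH2:5][C:7](=O)CC[CH2:8]1` and name the bonds that have to be made and broken: C4-C8 and C5-C7 form, and C8-C7 breaks. What is called its class here: steps of two public data sets, computed anew, whose bonds form, break and change in order between the same elements and in the same pattern as this one's. What are the two molecules? One is isobutene, an alkene whose double bond joins C4 and C5. C4 bears two methyl groups, and C5 is a terminal methylene carbon with two hydrogens. The other is cyclobutanone, a ketone with a four-membered ring of carbon atoms. C7 is its carbonyl carbon, and it carries the oxygen by a double bond. C8 is a ring methylene carbon bonded directly to C7, and it also bears two hydrogens. The two unlabelled ring carbons are methylene groups as well, and they complete the ring from C8 back to C7. What does each reacting atom do? C4-C5 drops to a single bond. C4 takes C8 as its new neighbour, and C5 takes C7 as its new neighbour, while C7 gives up C8. No hydrogen changes its atom, and the carbonyl group stays on C7. Where do the reacting atoms stand at the saddle point? C4, C5, C7 and C8 form a ring of four atoms there. What is new in the product, `C[C:4]1(C)[CH2:8]CC[C:7](=O)[CH2:5]1`? It is a cyclohexanone, with a six-membered ring: the two carbons of the alkene have entered the old ring between C7 and C8. C4 now bears two methyl groups and two ring carbons, and C7 is a ketone carbon with C5 as one ring neighbour. On geometries from B3LYP-D3(BJ)/def2-SVP throughout: electronic energies in the gas phase, with barriers from the separated molecules. At M06-2X/def2-TZVP this step's barrier is 53.5 kcal/mol, at ωB97M-V/def2-TZVP 53.6 kcal/mol: a move by +0.1 kcal/mol. Over 189 steps of the class, computed alike, that change has a median of +0.1 kcal/mol; its middle eight tenths run from -1.0 kcal/mol to +1.5 kcal/mol: this step lies inside that span. A small median move, +0.1 kcal/mol: what counts on a next step of this class computed alike is the allowance, 1.4 kcal/mol around the barrier at M06-2X/def2-TZVP with the median added: it held in eight of ten or more of these steps. For this step the sum is 53.6 kcal/mol and the barrier at ωB97M-V/def2-TZVP 53.6 kcal/mol: 0.0 kcal/mol apart, within the allowance; with nothing added the two barriers lie 0.1 kcal/mol apart; this step is itself among the 189 steps counted.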